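Which groups sit at the reacting atoms? In `C[N-:1][N+:9]#[C:2]C(F)(F)F` a methyl group sits on N1 and a trifluoromethyl group on C2, with N9 between them; N1 carries the formal negative charge and N9 the formal positive charge. In `C[C:5]#[C:8]C(F)F` a methyl group sits on C5 and a difluoromethyl group on C8. The step as drawn is `C[N-:1][N+:9]#[C:2]C(F)(F)F.C[C:5]#[C:8]C(F)F>>C[n:1]1[n:9][c:2](C(F)(F)F)[c:5](C)[c:8]1C(F)F`. As drawn, from left to right, this step is a 1,3-dipolar cycloaddition of a nitrile imine to an alkyne.

Which bonds are made? Two bonds form. C2-C5 joins the carbon with the trifluoromethyl group to the alkyne carbon with the methyl group, and N1-C8 joins the nitrogen with the methyl group to the alkyne carbon with the difluoromethyl group. C2-N9 and C5-C8, each drawn triple in its reactant, stand as ring bonds in the product.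

What is new in `C[c:5]1[c:2](C(F)(F)F)[n:9][n:1](C)[c:8]1C(F)F`? It holds a five-membered ring of N1, N9, C2, C5 and C8, free of formal charges. Each of N1, C2, C5 and C8 now bears one new ring bond beside its group.

On geometries from B3LYP-D3(BJ)/def2-SVP throughout: electronic energies in the gas phase, with barriers from the complex of the two partners. The barrier of this step: 13.1 kcal/mol at M06-2X/def2-TZVP; 11.7 kcal/mol at ωB97M-V/def2-TZVP; the move, -1.4 kcal/mol. The moves of 121 steps computed alike in its class have the median -1.3 kcal/mol; the middle eight tenths reach from -1.9 kcal/mol to -0.9 kcal/mol: this step lies inside that span. For a next step computed alike expect the barrier at ωB97M-V/def2-TZVP within 0.6 kcal/mol of its barrier at M06-2X/def2-TZVP plus the class's median: of the steps counted, eight of ten or more bear that out. By themselves this step's two barriers differ by 1.4 kcal/mol; with the median added the sum reads 11.8 kcal/mol and misses by 0.1 kcal/mol: within the allowance. This step belongs to the 121 steps counted.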